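On seeing `C=[C:3](C)[CH2:1][N:8](C)[CH:2]=O` and its two products, the forecaster pictured a formyl group that would move from nitrogen to carbon while the carbon skeleton splits. The drawn structures fix the bookkeeping. C3 is the substituted alkene carbon, C1 the methylene group next to it, N8 the amide nitrogen and C2 the formyl carbon. C3-C2 forms, C1-C3 breaks and N8-C2 breaks, and C1-N8 rises to a double bond, so that `C=NC` and `C=C(C)C=O` leave as separate molecules. The four reacting atoms close a ring of four atoms at the transition state.

The forecaster reasoned that an exchange of sigma bonds through such a small cyclic arrangement should be poorly suited to a single suprafacial passage and should cost a great deal of energy. It mistakenly thought that the nitrogen lone pair, spread into the formyl group, would make C2 electrophilic and would ease the loss of the amide bond somewhat; in fact this delocalisation makes C2 less electrophilic and strengthens that bond. The forecaster argued, also mistakenly, that the alkene on C3 could stabilise whatever positive or radical character might develop there as the methylene carbon departs; a cation or radical at C3 would be vinylic and not conjugated with the double bond. The forecaster judged these supposed helps to be small, and it thought that the barrier would stay well above those of six-centre rearrangements. For the geometry, the forecaster expected the new carbon-carbon bond to be long yet clearly engaged at the saddle point. The amide bond was expected to be stretched beyond its usual length and still unsevered. The forecaster assumed that bond making and the two bond breakings would proceed side by side and that the reaction energy would lie near zero; it concluded that the transition state should be central.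

Geometry comes before energy. In the optimised reactant the two bonds that are to go stand as C1-C3 at 1.52 Å at the reactant end of the path and N8-C2 at 1.37 Å. At the saddle point the new bond appears as C3-C2 at 1.83 Å at the transition state, against C3-C2 at 1.49 Å at the product end of the path. On this distance, the blind forecast of 2.10 Å for C3-C2 at the transition state was 0.27 Å too long. The amide bond is found as N8-C2 at 1.64 Å. The forecast of 1.90 Å for N8-C2 was 0.26 Å too long. The third side of the ring is C1-C3 at 2.05 Å, and C3-C2 at the transition state, 1.83 Å, is shorter than C1-C3, 2.05 Å.

How much bonding remains in each side of the ring is a question of bond orders; by bond order is meant the Wiberg bond order in the IAO basis, by charge the IAO charge, at B3LYP-D3(BJ)/def2-SVP. The ring at the saddle point holds C3-C2 with a bond order of 0.58 at the transition state, C1-C3 with a bond order of 0.37 and N8-C2 with a bond order of 0.68. The fourth side, which becomes the imine double bond, is C1-N8 with a bond order of 1.33. Expressed as progress, C3-C2 stands at 56% of its change in bond order, C1-C3 stands at 63% of its change in bond order and N8-C2 stands at 45% of its change in bond order. Over the set, the three forming and breaking bonds have made 55% of their change in bond order on average, and the computed measure of evenness is a synchronicity of 0.92 at the transition state. The path runs in one stage. As to where the saddle point lies along that path, the blind forecast that the transition state would be central holds: the saddle point is central.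

The remaining question is the height of the climb. For what follows, energies are given in electronic energy at ωB97M-V/def2-TZVP//B3LYP-D3(BJ)/def2-SVP in the gas phase, unless something else is named, and a barrier is counted from the minimum at the reactant end of the path. The separation into imine and enal has a reaction energy in electronic energy between the minima at the two ends of the path at ωB97M-V/def2-TZVP//B3LYP-D3(BJ)/def2-SVP in the gas phase that comes to 29.3 kcal/mol. At this level the reaction is more uphill than the forecaster's guess of a reaction energy near zero. The geometry level itself yields a barrier in electronic energy above the minimum at the reactant end of the path at B3LYP-D3(BJ)/def2-SVP in the gas phase that comes to 95.5 kcal/mol. A second functional on the same structures gives a barrier in electronic energy above the minimum at the reactant end of the path at M06-2X/def2-TZVP//B3LYP-D3(BJ)/def2-SVP in the gas phase that comes to 98.5 kcal/mol. The reference functional returns a barrier in electronic energy above the minimum at the reactant end of the path at ωB97M-V/def2-TZVP//B3LYP-D3(BJ)/def2-SVP in the gas phase that comes to 98.5 kcal/mol. The blind forecast of 65.0 kcal/mol for the barrier in electronic energy above the minimum at the reactant end of the path at ωB97M-V/def2-TZVP//B3LYP-D3(BJ)/def2-SVP in the gas phase was 33.5 kcal/mol too low.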